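The forecaster sees the two structures, the bonds that change, the level and the medium, and it sees no number of the calculation. We put the same step on the board: `[N:9](/c1ccc(F)cc1)=[CH:4]\[C@H](NC(=O)OC(C)(C)C)CC(C)(C)C.[OH:6][C:5](=O)[C@@H]1CCC[N:2]1/[CH:3]=[CH:11]\C>>C[C@H:11](/[CH:3]=[N+:2]1\[C@H]([C:5]([O-:6])=O)CCC1)[C@H:4]([C@H](NC(OC(C)(C)C)=O)CC(C)(C)C)[NH:9]c1ccc(cc1)F`. The drawing shows an addition of a proline enamine to an imine.

Let us read the drawing atom by atom. In the substrate C4 is double-bonded to N9, and N9 carries a fluorophenyl ring. In the propanal proline enamine C3 is double-bonded to C11 and single-bonded to N2, a member of a five-membered ring. The ring carbon next to N2 bears the carboxylic acid group of C5, whose O6 carries H6. Two bonds form, C4-C11 and N9-H6, and one breaks, H6-O6. C3-C11 and C4-N9 each drop to a single bond, and N2-C3 becomes double. In the product N2 carries a positive formal charge and O6 a negative one.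

Now the forecaster's reasoning. The forecaster reasoned that C11 would attack C4 while the acid hands H6 to N9. It pictured a cyclic arrangement that holds H6 between O6 and N9. In the gas phase charge separation should be costly, and the forecaster argued that the proton transfer would have to stabilize the developing iminium carboxylate pair. N9 should be a moderate base, but it should be a better proton acceptor than a carbonyl oxygen. The forecaster expected H6 to sit nearer N9 than O6. It pictured an early to middle transition state between a strong enamine donor and an acid-activated imine. The forecaster expected that picture to govern the length of the forming C4-C11 bond. The forecaster reasoned that weak contacts and dispersion between these large partners would keep the electronic barrier small. It reasoned that joining two molecules at a standard state would cost free energy, and that this cost would make up the free energy barrier.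

Let us turn to the calculation. OrbMol v2 (a neural network potential) provided both energies and geometries. For the energies, gas-phase free energy (low modes treated after Grimme, 298 K, 1 atm) is meant, counted from the separated molecules. As for the bonds, GFN2-xTB provided the bond orders, of Wiberg's kind.

What do the two sides of the step look like in energy? We note a 4.7 kcal/mol reaction energy between the separate, relaxed molecules of both sides. And how high is the saddle point? On the board goes a barrier that comes to 23.8 kcal/mol. The blind guess of 16.0 kcal/mol for the barrier was 7.8 kcal/mol too low. The path was followed from one starting conformer.

Now the geometry, with the acid proton in view. The reactant shows an H6-O6 length of 0.98 Å in the path's first minimum. At the saddle point we find H6-O6 of length 1.58 Å at the saddle point and an H6-O6 bond order of 0.12. On the nitrogen side, the product has N9-H6 at 1.02 Å at the end of the path. The transition state has N9-H6 of length 1.07 Å in the transition structure. The forecast of 1.30 Å for N9-H6 lay 0.23 Å too long. The same structure carries an N9-H6 bond order of 0.76.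

The enamine unit comes next, where the saddle point shows a C3-C11 bond order of 1.47 and an N2-C3 bond order of 1.37. On the imine and the carboxyl group we write a C4-N9 bond order of 1.46 and an O6-C5 bond order of 1.41.

That leaves the new carbon-carbon bond. The product has a C4-C11 length of 1.57 Å at the product end of the path. The transition state has a C4-C11 bond order of 0.26 in the transition structure and a C4-C11 distance of 2.39 Å at the transition state. The forecast of 2.10 Å for C4-C11 turned out 0.29 Å too short. The potential imitates ωB97M-V in def2-TZVPD. The energy of the saddle point was lowered by three tenths of a kcal/mol, a shift fitted to DFT on steps of this kind.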